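`COc1ccc([N:4]2[CH2:3][C:1](C)(C)[C:9]2=O)cc1>>COc1ccc([N:4]=[C:9]=O)cc1.C[C:1](C)=[CH2:3]`

`C[C:1]1(C)[CH2:3][N:4](c2ccc(C(F)(F)F)cc2)[C:9]1=O>>C[C:1](C)=[CH2:3].O=[C:9]=[N:4]c1ccc(C(F)(F)F)cc1`

Read from left to right, both reactions drawn here are of one class: each is a [2+2] cycloreversion of a beta-lactam to an alkene and an isocyanate.

The 4-methoxyphenyl member and the 4-(trifluoromethyl)phenyl member share one core and one set of bond changes. Each reactant is a beta-lactam, a four-membered ring of three carbons and one nitrogen. Within that ring, N4 is bonded to the methylene carbon C3 and to the carbonyl carbon C9, while C1 links C3 to C9 and carries two methyl groups. In both members C1-C9 breaks and C3-N4 breaks; these two bonds lie on opposite sides of the ring, and the drawing shows no bond between atoms that are unbonded in the reactant. C1-C3 rises to a double bond, and N4-C9 rises to a double bond. One product is the alkene, with both methyl groups on C1 and a methylene end at C3. The other is the isocyanate, in which C9 stands between N4 and its oxygen. The one group that differs is the aryl group on N4, an atom of the breaking C3-N4 bond. It is a phenyl ring attached directly to N4, and the para position of that ring bears a methoxy group in the 4-methoxyphenyl member and a trifluoromethyl group in the 4-(trifluoromethyl)phenyl member. The aryl group stays on N4 and ends up in the isocyanate.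

The numbers compared are barriers at B3LYP-D3(BJ)/def2-SVP in the gas phase; a barrier means, for both members, the height above the reactant at its lowest located minimum; both kinds of energy rest on the geometries computed at B3LYP-D3(BJ)/def2-SVP, and the harmonic frequencies are computed there too; two barriers that lie 1.0 kcal/mol or less apart count as too close to call; to get the zero-point-corrected energy, the harmonic vibrations' zero-point energy is added to the electronic energy.

For the 4-methoxyphenyl member the barrier in electronic energy is 55.3 kcal/mol, for the 4-(trifluoromethyl)phenyl member it is 57.3 kcal/mol: the 4-methoxyphenyl member has the lower barrier, by 2.0 kcal/mol.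

The 4-methoxyphenyl member's barrier stands at 52.4 kcal/mol and the 4-(trifluoromethyl)phenyl member's at 54.1 kcal/mol in the zero-point-corrected energy: the two lie 1.7 kcal/mol apart, and the 4-methoxyphenyl member has the lower barrier.

Going from electronic energy to the zero-point-corrected energy, the barrier of the 4-methoxyphenyl member moves by -2.9 kcal/mol, that of the 4-(trifluoromethyl)phenyl member by -3.2 kcal/mol; the gap, the 4-(trifluoromethyl)phenyl member's barrier less the 4-methoxyphenyl member's, goes from +2.0 kcal/mol to +1.7 kcal/mol: a move of 0.3 kcal/mol.

Among 41 counted pairs that 32 reactions of the class form, 3.4 kcal/mol is the median size of a barrier's move and 0.1 kcal/mol that of a gap's; eight of ten gaps move by 0.2 kcal/mol or less; the order that is called in electronic energy, in 12 pairs, stands in the zero-point-corrected energy in 12, is turned round in none and is too close to call in none; the class's count takes in this pair too.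

Where a further pair of the class comes in, the gap in the zero-point-corrected energy is estimated as the gap in electronic energy, plus or minus 0.2 kcal/mol in eight cases of ten; the barriers themselves move at least twice as far: 3.4 kcal/mol in the median against 0.1 kcal/mol; how true the harmonic treatment is lies outside these numbers.

Here the gap moves by 0.3 kcal/mol, which is beyond the allowance of 0.2 kcal/mol; the pair's order holds: the 4-methoxyphenyl member has the lower barrier in electronic energy and in the zero-point-corrected energy.

How often such an estimate holds was counted on some computed cases of the class; for further cases it may hold less often.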